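`O=C1CC[N+:5](=[CH2:3])[N-:4]1.COC(=O)O[CH:7]=[CH2:8]>>COC(=O)O[C@@H:7]1[N:4]2C(=O)CC[N:5]2[CH2:3][CH2:8]1`

`O=C1CC[N+:5](=[CH2:3])[N-:4]1.C[CH:7]=[CH2:8]>>C[C@@H:7]1[N:4]2C(=O)CC[N:5]2[CH2:3][CH2:8]1`

Read from left to right, both reactions drawn here are of one class: each is a 1,3-dipolar cycloaddition of an azomethine imine to an alkene.

The single change between the two structures is the group on C7: a methoxycarbonyloxy group, joined through its oxygen, in the methoxycarbonyloxy member, and a methyl group in the methyl member. The azomethine imine is the same molecule in both reactions. It is a five-membered ring with N4 and N5 side by side, a carbonyl carbon on N4, and two methylene carbons linking that carbonyl to N5. N5 carries the positive charge and a double bond to C3, a methylene carbon outside the ring, while N4 carries the negative charge. The reacting unit is C3, N5 and N4, with N5 in the middle. The alkene partner has C7 and C8 as its double-bonded carbons, and C8 is a terminal methylene. In both members, two bonds form: C3-C8 and N4-C7. C3-N5 drops to a single bond, and so does C8-C7. The changed group stands directly on C7, an atom that gains a bond. Each product is neutral and has two five-membered rings sharing N4 and N5. The new ring runs through N4, N5, C3, C8 and C7, and the group stays on C7.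

No structure is optimised anew in the solvent model: the geometries are the gas-phase ones; all barriers here are electronic energies from one level, B3LYP-D3(BJ)/def2-SVP; at 1.0 kcal/mol or less a gap counts as too close to call; the two barriers have the same kind of zero: the separated molecules.

In the gas phase the barrier is 3.7 kcal/mol for the methoxycarbonyloxy member and 3.5 kcal/mol for the methyl member: 0.2 kcal/mol apart, and so too close to call.

The barriers in a conductor-like polarizable continuum model of toluene are 6.9 kcal/mol for the methoxycarbonyloxy member and 5.7 kcal/mol for the methyl member: the two lie 1.2 kcal/mol apart, and the methyl member has the lower barrier.

With the change of medium the methoxycarbonyloxy member's barrier moves by +3.2 kcal/mol and the methyl member's by +2.2 kcal/mol; with its sign, as the methyl member's barrier less the methoxycarbonyloxy member's, the gap reads -0.2 kcal/mol and then -1.2 kcal/mol: a move of 1.0 kcal/mol.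

Among 66 counted pairs that 96 reactions of the class form, by size, the median move is 2.2 kcal/mol for a barrier and 0.4 kcal/mol for a gap, and eight gaps of ten move by 0.7 kcal/mol or less; 42 of the pairs have a gap that is called in the gas phase: in the conductor-like model of toluene the order is kept in 42 of these, turned round in none and too close to call in none; this pair is among those counted.

If a further pair of this class is in question, the gap in the gas phase carries over to the conductor-like model of toluene as it is, within 0.7 kcal/mol in eight cases of ten; against a gap's 0.4 kcal/mol, a barrier's own median move is 2.2 kcal/mol: twice as much or more; the 0.7 kcal/mol comes from the spread of the gaps' moves and says nothing of the error of the continuum model.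

This pair's gap moves by 1.0 kcal/mol, beyond the allowance of 0.7 kcal/mol; and an order that cannot be called in the gas phase is called in the conductor-like model of toluene: the lower barrier is the methyl member's.

How often such an estimate holds was counted on some computed cases of the class; for further cases it may hold less often.

Each member's transition state is the exo one; the endo paths are not compared here. On the same geometries the more reliable ωB97M-V/def2-TZVP gives gas-phase barriers of 11.1 kcal/mol for the methoxycarbonyloxy member and 8.3 kcal/mol for the methyl member. By those values the methyl member has the lower barrier.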